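On the aldehyde side of `[CH3:8][OH:9].N#Cc1cccc(C[CH:6]=[O:1])c1>>[CH2:8]=[O:9].N#Cc1cccc(C[CH2:6][OH:1])c1`, C6 carries O1, one hydrogen and a methylene group, and that methylene carries a benzene ring with a cyano group in the meta position. On the methanol side, C8 carries three hydrogens, H8 among them, and O9, which carries H9. Pushing arrows on the drawing, H8 moves from C8 to C6 and H9 moves from O9 to O1. H8-C6 and H9-O1 form, H8-C8 and O9-H9 break, C8-O9 rises to a double bond and C6-O1 drops to a single bond, giving formaldehyde and the primary alcohol `N#Cc1cccc(CCO)c1`.

The second member swaps only the ring: its aldehyde is `[O:1]=[CH:6]Cc1ccoc1`, with a 3-furyl ring on the methylene. The methanol partner stays as it was. The change sits on no atom that gains or loses a bond and on no atom next to one: the methylene stands between the ring and C6.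

The forecaster reasoned that this methylene would insulate both rings from the carbonyl. It expected the ring with the cyano group to make C6 a slightly better hydride acceptor. It expected the same ring to make the charge developing on O1 slightly easier to bear. The forecaster thought the furyl ring would give no such help. The forecaster judged that a pull passed through a saturated carbon would be weak. It expected the two barriers to come out about the same, with the 3-cyanophenyl member very slightly lower.

Unless something else is named, an energy here is an electronic energy at ωB97M-V/def2-TZVP on geometries from B3LYP-D3(BJ)/def2-SVP in the gas phase and a barrier is counted from the separated molecules. The blind forecast that the two barriers would come out about the same does not hold: the barrier in electronic energy above the separated molecules at ωB97M-V/def2-TZVP//B3LYP-D3(BJ)/def2-SVP in the gas phase for the 3-furyl member, 30.3 kcal/mol, is higher than that for the 3-cyanophenyl member, 29.2 kcal/mol. Across the pair, the barrier in electronic energy above the separated molecules at ωB97M-V/def2-TZVP//B3LYP-D3(BJ)/def2-SVP in the gas phase of the 3-cyanophenyl member lies 1.1 kcal/mol below that of the 3-furyl member. For the size of that gap, the blind forecast of 0.5 kcal/mol for the gap between the two barriers in electronic energy above the separated molecules at ωB97M-V/def2-TZVP//B3LYP-D3(BJ)/def2-SVP in the gas phase came out 0.6 kcal/mol too small.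

Now the transition states. The bonds to ask about are H8-C6 and H9-O1 on the aldehyde side, where the changed ring sits, then H8-C8 and O9-H9 on the methanol side. By bond order is meant the Wiberg bond order in the IAO basis, at B3LYP-D3(BJ)/def2-SVP. In the cyano case, H8-C6, H9-O1, H8-C8 and O9-H9 are about equally far along at the transition state of the 3-cyanophenyl member. Turning to the other ring, at the transition state of the 3-furyl member, H8-C6, H9-O1, H8-C8 and O9-H9 are about equally far along. The transition state is central in both members. Set side by side, the two members are about the same in the H8-C6 distance, the H9-O1 distance, the H8-C8 distance, the O9-H9 distance, the mean share of their change in bond order that the four forming and breaking bonds have made and the synchronicity, all at the transition state.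

As for where the step ends, the reaction energy in electronic energy between the separate, relaxed molecules of the two sides at ωB97M-V/def2-TZVP//B3LYP-D3(BJ)/def2-SVP in the gas phase for the 3-furyl member, 3.4 kcal/mol, and that for the 3-cyanophenyl member, 3.1 kcal/mol, are about the same. Finally, a second look at the barriers: the barrier in electronic energy above the separated molecules at B3LYP-D3(BJ)/def2-SVP in the gas phase for the 3-furyl member, 21.3 kcal/mol, is higher than that for the 3-cyanophenyl member, 19.6 kcal/mol.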